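For the reaction `CCOC(=O)[C:5]1=[C:6](C)[CH2:1][O:7][C:9](=O)[CH2:2]1>>CCOC(=O)[C:5]([C:6](C)=[CH2:1])=[CH2:2].O=[C:9]=[O:7]`, by what path does the ring come apart, in what order do its bonds change, and how high is the barrier?

C5 carries the ethyl ester group and C6 carries a methyl group, and these two carbons are joined by the double bond of the ring. The ring has six atoms: C5, C6, C1, O7, C9 and C2. C1 is a methylene carbon bonded to the ring oxygen O7. C2 is a second methylene carbon, and it stands between C5 and the carbonyl carbon C9. O7 and C9 are neighbours in the ring, and C9 also bears a carbonyl oxygen outside the ring. On the product side stand carbon dioxide and a diene whose chain runs C2, C5, C6, C1, with the ester group and the methyl group still on its two inner carbons.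

As drawn, from left to right, this step is a retro-hetero-Diels-Alder loss of carbon dioxide from a 3,6-dihydro-2-pyranone to a diene.

Setting the two sides against each other gives the bond changes. C2-C9 breaks, and C1-O7 breaks. C2-C5 rises to a double bond, C6-C1 rises to a double bond and O7-C9 rises to a double bond, while C5-C6 drops to a single bond. C9 and O7 leave with the carbonyl oxygen as carbon dioxide.

What should be expected from these structures alone? One would expect a costly step, because two strong single bonds would have to be loosened with little compensation until the new double bonds and the carbon dioxide were nearly formed. The transition state should therefore be late, with both breaking bonds much stretched. The forecaster thought that the ester on C5 and the methyl on C6 would help only somewhat, and that the ring would otherwise be unactivated. The forecaster reasoned that C1-O7 would be the weaker of the two breaking bonds, and that C2-C9 would be reinforced by the neighbouring carbonyl group. It concluded that C1-O7 would change first, with C2-C9 following in one continuous motion. It assumed a single stage, with no intermediate and no pause.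

Now the calculation. Unless something else is named, an energy here is an electronic energy at B3LYP-D3(BJ)/def2-SVP in the gas phase, and a barrier is counted from the minimum at the reactant end of the path. By bond order is meant the Wiberg bond order in the IAO basis.

The place to look is the pair of breaking bonds, C2-C9 and C1-O7, in the ring near the reactant end. 2% into the stretch of the path in which the bonds change, the electronic energy at B3LYP-D3(BJ)/def2-SVP in the gas phase stands at 13.4 kcal/mol above the minimum at the reactant end of the path; C2-C9 is 1.52 Å long (bond order 0.94), C1-O7 is 1.59 Å long (0.86).

The next thing to ask is how the two breaking bonds share out the change: one after the other, or as a pair? C1-O7 is half changed at 42% of the stretch of the path in which the bonds change, and C2-C9 is half changed at 61% of that stretch. As to the sequence, the blind forecast that C1-O7 would change before C2-C9 along the path holds: along the path C1-O7 changes before C2-C9.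

Where on this stretch does the saddle point stand? The transition state comes at 54% of the stretch of the path in which the bonds change, and C1-O7 is further along than C2-C9 at the transition state. The blind forecast that the transition state would be late does not hold: judged by how far the bond changes have come, the transition state is central.

How high is it? The climb to the transition state comes out as a barrier in electronic energy above the minimum at the reactant end of the path at B3LYP-D3(BJ)/def2-SVP in the gas phase that comes to 44.6 kcal/mol. Beside it stands a barrier in electronic energy above the minimum at the reactant end of the path at ωB97M-V/def2-TZVP//B3LYP-D3(BJ)/def2-SVP in the gas phase that comes to 50.5 kcal/mol. The blind forecast of 42.0 kcal/mol for the barrier in electronic energy above the minimum at the reactant end of the path at B3LYP-D3(BJ)/def2-SVP in the gas phase was 2.6 kcal/mol too low.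

How many stages does the path have? The blind forecast that the path would run in one stage holds: the path has a single stage.

Beyond the transition state the ring bonds C2-C9 and C1-O7 are read once more. 96% into the stretch of the path in which the bonds change, the electronic energy at B3LYP-D3(BJ)/def2-SVP in the gas phase stands at 24.3 kcal/mol above the minimum at the reactant end of the path; C2-C9 is 2.30 Å long (bond order 0.10), C1-O7 is 2.46 Å long (0.03).

The point at 96% of that stretch is not the path's end: its energy stands 23.1 kcal/mol above the minimum at the product end of the path. Next comes a 1.2 kcal/mol reaction energy in electronic energy between the minima at the two ends of the path at B3LYP-D3(BJ)/def2-SVP in the gas phase.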